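Student: How high is the barrier when this nitrile oxide adds to the alkene, and what does the transition state look like?

Tutor: Let me answer by way of a forecaster who had only the drawn structures to go on. On seeing them, the forecaster thought of a cycloaddition through a single transition state in which both new bonds would form at once. To keep the names straight: partner A is `[O-:4][N+:7]#[C:6]c1cccc(Cl)c1`, which bears O4, C6 and N7, and partner B is `[CH2:1]=[C:9](C)C`, which bears C1 and C9. The whole change is `Clc1cccc([C:6]#[N+:7][O-:4])c1.C[C:9](C)=[CH2:1]>>C[C:9]1(C)[C:6](c2cccc(Cl)c2)=[N:7][O:4][CH2:1]1`. As drawn, C6-C9 forms and O4-C1 forms, and that closes the five-membered ring of the product `C[C:9]1(C)[CH2:1][O:4][N:7]=[C:6]1c1cccc(Cl)c1`. C9 carries the two methyl groups, C1 is the methylene end, and C6 carries the chlorophenyl ring.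

The forecaster reasoned that the two methyl groups would make C9 a good partner for the nitrile carbon (probably a mistake, since they make C1 the more nucleophilic end and the better partner) but would also leave little room around C9. It reasoned that joining the aryl-bearing C6 to this very carbon should cost something extra compared with a plain terminal alkene. The chlorine on the ring was expected to help the attack only slightly. From this the forecaster concluded that the barrier should be of middling height.

For the geometry, the forecaster argued that the pressure at C9 would push C6 and C9 apart, while the open methylene carbon could come closer to the oxygen. It therefore expected C6-C9 to be the longer of the two forming bonds at the saddle point. The forecaster also thought that both distances would still be well away from their final values, that the bonds of the reactants would remain largely intact, and that an energy-releasing ring closure should have an early transition state.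

Now to the calculation, beginning with the geometry. The reacting atoms form a ring of five atoms at the saddle point. The optimised structure has C6-C9 at 2.23 Å at the transition state. On this carbon-carbon contact, the forecast of 2.35 Å for C6-C9 was 0.12 Å too long, which counts as a hit. The other contact is found as O4-C1 at 2.23 Å. The forecast of 2.20 Å for O4-C1 was 0.03 Å too short, which counts as a hit. For scale, the finished ring has C6-C9 at 1.53 Å at the product end of the path and O4-C1 at 1.43 Å.

Next comes the question of how far the bonding has come. A word on the quantities: charges are IAO charges and bond orders are Wiberg bond orders in the IAO basis, at B3LYP-D3(BJ)/def2-SVP. At the saddle point, C6-C9 stands at 30% of its change in bond order at the transition state, and O4-C1 stands at 29% of its change in bond order. The two multiple bonds show a bond order of 2.06 for C6-N7 and a bond order of 1.58 for C9-C1. The calculation also gives a synchronicity of 0.97 at the transition state, and along the path the bonds change in one stage. As for where the saddle point lies on the way, the blind forecast that the transition state would be early holds: this is an early transition state.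

Then the flow of charge between the two molecules: partner B has given up 0.06 e of charge at the transition state. The frontier orbitals can be set beside this, and there the gap from the HOMO of partner B to the LUMO of partner A at B3LYP-D3(BJ)/def2-SVP, 4.9 eV, is smaller than the gap from the HOMO of partner A to the LUMO of partner B at B3LYP-D3(BJ)/def2-SVP, 7.2 eV.

Finally the energies. The convention is this: what follows is electronic energy at ωB97M-V/def2-TZVP on geometries from B3LYP-D3(BJ)/def2-SVP in the gas phase wherever nothing else is named, with each barrier counted from the separated molecules. The ring closure comes with a -46.6 kcal/mol reaction energy in electronic energy between the separate, relaxed molecules of the two sides at ωB97M-V/def2-TZVP//B3LYP-D3(BJ)/def2-SVP in the gas phase. The cost of reaching the saddle point can be split between the two molecules: the 22.3 kcal/mol of electronic energy to distort partner A, the 7.5 kcal/mol of electronic energy to distort partner B and the electronic interaction energy of -16.6 kcal/mol between them add up to the barrier of 13.2 kcal/mol in electronic energy above the separated molecules at B3LYP-D3(BJ)/def2-SVP in the gas phase. Within that split, the electronic distortion energy of partner B at B3LYP-D3(BJ)/def2-SVP in the gas phase, 7.5 kcal/mol, is smaller than that of partner A, 22.3 kcal/mol. The climb you asked about comes out as a 17.2 kcal/mol barrier in electronic energy above the separated molecules at ωB97M-V/def2-TZVP//B3LYP-D3(BJ)/def2-SVP in the gas phase. Against that number, the blind forecast of 14.0 kcal/mol for the barrier in electronic energy above the separated molecules at ωB97M-V/def2-TZVP//B3LYP-D3(BJ)/def2-SVP in the gas phase was 3.2 kcal/mol too low.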